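In `CC1(C)CC(=O)[N-:4]/[N+:8]1=[CH:3]\C.[CH2:1]=[O:2]>>CC1(C)CC(=O)[N:4]2[N:8]1[C@@H:3](C)[CH2:1][O:2]2`, the bonds to make are C3-C1 and N4-O2, and no bond is lost outright: C3-N8 drops to a single bond and C1-O2 drops to a single bond. The step drawn here, read from left to right, is a 1,3-dipolar cycloaddition of an azomethine imine to a carbonyl group. This way round is one of two ways in which these two partners could add; calculation alone does not settle which way such partners take in an experiment. Partner A is `C/[CH:3]=[N+:8]1\[N-:4]C(=O)CC1(C)C`, which bears C3, N4 and N8, and partner B is `[CH2:1]=[O:2]`, which bears C1 and O2.

Now look at what surrounds the reacting atoms. Partner A is a five-membered ring that holds a carbonyl group, a methylene and a carbon with two methyl groups. N4 carries the formal negative charge and is bonded to the carbonyl carbon. N8 carries the formal positive charge and is bonded to N4 and to the carbon with the two methyl groups. C3 is bonded to N8 outside the ring and carries one methyl group and one hydrogen. C1 in partner B carries two hydrogens. The product has two five-membered rings sharing one bond.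

So two ends of partner A have to reach the two ends of partner B. Do both new bonds get going at once, or does one run ahead of the other? How far has each come at the saddle point? Which partner hands over electrons? How high is the climb, and where does the step end?

Before any numbers on the bonds, one convention: by bond order is meant the Wiberg bond order in the IAO basis, by charge the IAO charge, at B3LYP-D3(BJ)/def2-SVP. The optimised saddle point has C3-C1 at 1.76 Å and N4-O2 at 2.14 Å at the transition state. Those same bonds finish as C3-C1 at 1.56 Å at the product end of the path and N4-O2 at 1.48 Å. In terms of bond order, the bond order of C3-C1 at the transition state, 0.69, is larger than that of N4-O2, 0.31. Counted against the finished bonds, C3-C1 has covered 71% of the way to its product bond order at the transition state, and N4-O2 has covered 33% of the way to its product bond order. As for the sequence, along the path C3-C1 changes before N4-O2, and the path runs in two stages through a single transition state, with no minimum between them. On average the two forming bonds stand at 52% of their change in bond order at the transition state, and this is a central transition state.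

Now the electrons passing between the partners. Partner A has given up 0.31 e of charge at the transition state, and partner B has taken up 0.31 e of charge at the transition state. On the orbital side, the gap from the HOMO of partner B to the LUMO of partner A at B3LYP-D3(BJ)/def2-SVP, 6.1 eV, is larger than the gap from the HOMO of partner A to the LUMO of partner B at B3LYP-D3(BJ)/def2-SVP, 4.6 eV.

Next comes the climb itself. Unless the sentence names something else, read every energy as electronic energy at ωB97M-V/def2-TZVP on geometries from B3LYP-D3(BJ)/def2-SVP in the gas phase and every barrier as measured from the complex of the two partners. The calculation puts the saddle point at a 30.0 kcal/mol barrier at ωB97M-V/def2-TZVP//B3LYP-D3(BJ)/def2-SVP in the gas phase, in electronic energy, above the complex of the two partners.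

What does it cost to bend each partner into shape? The electronic distortion energy of partner A at B3LYP-D3(BJ)/def2-SVP in the gas phase, 29.4 kcal/mol, is larger than that of partner B, 22.2 kcal/mol. Set against that stands an electronic interaction energy of -35.2 kcal/mol between the two distorted partners at the transition state at B3LYP-D3(BJ)/def2-SVP in the gas phase.

Where does the step end? The ring closure comes out with a 16.0 kcal/mol reaction energy at ωB97M-V/def2-TZVP//B3LYP-D3(BJ)/def2-SVP in the gas phase, in electronic energy, between the minima at the two ends of the path.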